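Take this triene and read what hangs on it: `FC(F)(F)O/[C:11]([CH:8]=[CH2:6])=[CH:10]/[CH:1]=[CH:3]\[CH3:4]`. C4 is a methyl carbon at one end of the chain, joined to C3, and H4 is one of its hydrogens. C11 carries the trifluoromethoxy group through its oxygen, and it also carries a vinyl group made of C8 and C6. C10, next to it, holds one hydrogen, and C6 is a bare methylene end.

Where can H4 go? You have two places to look. One is the one-five hydrogen shift to Z-alkene: `C=C/[C:11](OC(F)(F)F)=[CH:10]\[CH:1]=[CH:3]/[CH3:4]>>C=C[C@@H:11](OC(F)(F)F)/[CH:10]=[CH:1]\[CH:3]=[CH2:4]`. There H4-C4 breaks and H4-C11 forms. C4-C3 rises to a double bond, C1-C10 rises to a double bond, C3-C1 drops to a single bond and C10-C11 drops to a single bond. The vinyl group on C11 stays as drawn.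

The other is the one-seven hydrogen shift to EZ-alkenes: `FC(F)(F)O/[C:11]([CH:8]=[CH2:6])=[CH:10]/[CH:1]=[CH:3]\[CH3:4]>>FC(F)(F)O[C:11](=[CH:8]/[CH3:6])/[CH:10]=[CH:1]\[CH:3]=[CH2:4]`. Here H4-C4 breaks as well, but H4-C6 forms. C4-C3 rises to a double bond, C1-C10 rises to a double bond, C11-C8 rises to a double bond, C3-C1 drops to a single bond, C10-C11 drops to a single bond and C8-C6 drops to a single bond. C6 ends up as a methyl carbon, and C11 keeps a double bond, now to C8.

What should you expect from the drawing alone? The forecaster reasoned that the hop to C11 would be a short arc between two close carbons and would force the bond angles out of shape. The forecaster pictured the reach to C6 as a looser twist that the open chain would take up with ease. It reasoned that all three double bonds would stay conjugated throughout that shift and would stabilise its transition state. The forecaster argued that the oxygen group on C11 would offer no electronic help at the receiving carbon. The forecaster judged that the one-seven hydrogen shift would have the lower barrier. The forecaster expected that this gap would be a clear one.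

The setting, unless another is named: electronic energy, ωB97M-V/def2-TZVP//B3LYP-D3(BJ)/def2-SVP, the gas phase, with a barrier measured from the reactant at its lowest located minimum. The blind forecast that the one-seven hydrogen shift to EZ-alkenes path would have the lower barrier holds: the barrier in electronic energy above the reactant at its lowest located minimum at ωB97M-V/def2-TZVP//B3LYP-D3(BJ)/def2-SVP in the gas phase on the one-five hydrogen shift to Z-alkene path, 41.4 kcal/mol, is higher than that on the one-seven hydrogen shift to EZ-alkenes path, 27.7 kcal/mol. On the size of the gap, the blind forecast of 7.0 kcal/mol for the gap by which the one-seven hydrogen shift to EZ-alkenes path would lie below the other, both barriers taken in electronic energy above the reactant at its lowest located minimum at ωB97M-V/def2-TZVP//B3LYP-D3(BJ)/def2-SVP in the gas phase, came out 6.7 kcal/mol too small.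

So what does the fork come to? The one-seven hydrogen shift to EZ-alkenes path is favoured over the one-five hydrogen shift to Z-alkene path, of the paths computed. As a single figure, the barrier in electronic energy above the reactant at its lowest located minimum at ωB97M-V/def2-TZVP//B3LYP-D3(BJ)/def2-SVP in the gas phase of the one-seven hydrogen shift to EZ-alkenes path lies 13.7 kcal/mol below that of the one-five hydrogen shift to Z-alkene path.

Now, what do the two transition states look like? For the bonds and atoms, bond orders are Wiberg bond orders in the IAO basis and charges are IAO charges, at B3LYP-D3(BJ)/def2-SVP. Take the bond that forms on each path. H4-C11 stands at 47% of its change in bond order at the transition state of the one-five hydrogen shift to Z-alkene path, and H4-C6 stands at 48% of its change in bond order at the transition state of the one-seven hydrogen shift to EZ-alkenes path. At the transition state of the one-five hydrogen shift to Z-alkene path, H4-C4 and H4-C11 are about equally far along. And the other path? H4-C4 and H4-C6 are about equally far along at the transition state of the one-seven hydrogen shift to EZ-alkenes path. Where does each saddle point stand along its own path? The transition state is central in both paths.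

What about the hydrogen leaving C4, the part the two paths share? The two paths are about the same in the share of its change in bond order that H4-C4 has made, the charge on H4 and the charge on C4, all at the transition state.

Turn then to the carbon that receives H4, where the two paths part. The two saddle points show C11 with a charge of 0.10 e at the transition state of the one-five hydrogen shift to Z-alkene path and C6 with a charge of -0.33 e at the transition state of the one-seven hydrogen shift to EZ-alkenes path.

And the products? The reaction energy in electronic energy between the reactant and the product, each at its lowest located minimum at ωB97M-V/def2-TZVP//B3LYP-D3(BJ)/def2-SVP in the gas phase on the one-five hydrogen shift to Z-alkene path, 6.0 kcal/mol, is higher than that on the one-seven hydrogen shift to EZ-alkenes path, 1.5 kcal/mol.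

One more pair of barriers comes from the method behind the geometries: the barrier in electronic energy above the reactant at its lowest located minimum at B3LYP-D3(BJ)/def2-SVP in the gas phase on the one-seven hydrogen shift to EZ-alkenes path, 22.0 kcal/mol, is lower than that on the one-five hydrogen shift to Z-alkene path, 40.0 kcal/mol.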